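`[BH3-:4][NH3+:7].C[C@@H](C(F)(F)F)[CH:5]=[O:2]>>[BH2:4][NH2:7].C[C@@H](C(F)(F)F)[CH2:5][OH:2]`

`[BH3-:4][NH3+:7].C[C@H](c1ccc(Br)cc1)[CH:5]=[O:2]>>[BH2:4][NH2:7].C[C@H](c1ccc(Br)cc1)[CH2:5][OH:2]`

One class holds both reactions shown: taken from left to right as drawn, either one is a transfer of two hydrogens from an amine borane to a carbonyl group.

Both the trifluoromethyl member and the 4-bromophenyl member have the amine borane on the left-hand side, where B4 carries H4 and two other hydrogens, N7 carries H7 and two other hydrogens, B4 bears a negative formal charge and N7 a positive one. Beside it stands an aldehyde, whose carbon C5 bears one hydrogen and a double bond to O2. Each right-hand side holds two molecules: an uncharged one in which B4 and N7 each bear two hydrogens, and a primary alcohol in which C5 bears two hydrogens and O2 bears one. Each right-hand side has a new bond H4-C5 and a new bond H7-O2. The B4-H4 bond is lost, and the H7-N7 bond is lost. C5-O2 drops to a single bond. The one changed group is the trifluoromethyl group of the trifluoromethyl member, which stands as the 4-bromophenyl group in the 4-bromophenyl member. On each side of either reaction, that group is bonded to the unlabelled carbon next to C5, so one carbon atom separates it from C5.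

Neither the level nor the medium changes: each number is a reaction energy at B3LYP-D3(BJ)/def2-SVP in the gas phase; the four numbers rest on the structures optimised at B3LYP-D3(BJ)/def2-SVP, on which the harmonic frequencies are computed at the same level; a reaction energy is, for both members, the difference between the separate, relaxed molecules of the two sides, left-hand side subtracted from right-hand side; lower means further towards the negative; at 1.0 kcal/mol or less apart, two reaction energies are too close to call; the zero-point-corrected energy of a molecule is its electronic energy together with what its harmonic vibrations hold at absolute zero.

The trifluoromethyl member's reaction energy in electronic energy amounts to -25.1 kcal/mol, the 4-bromophenyl member's to -22.6 kcal/mol; the difference comes to 2.5 kcal/mol, and the lower value belongs to the trifluoromethyl member.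

In the zero-point-corrected energy, -23.1 kcal/mol is computed as the reaction energy of the trifluoromethyl member, -20.8 kcal/mol as that of the 4-bromophenyl member; the trifluoromethyl member's reaction energy is the lower of the two, by 2.3 kcal/mol.

The difference, the 4-bromophenyl member's reaction energy less the trifluoromethyl member's, is what a formal exchange would cost or give: the 4-bromophenyl member's reaction forwards together with the trifluoromethyl member's backwards.

As the kind of energy changes, the trifluoromethyl member's reaction energy shifts by +2.0 kcal/mol, the 4-bromophenyl member's by +1.8 kcal/mol; with its sign, the difference is +2.5 kcal/mol before and +2.3 kcal/mol after the change, 0.2 kcal/mol apart.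

For this class the count runs over 271 pairs, which draw on 249 reactions: the median sizes are 1.5 kcal/mol for the shift of a reaction energy and 0.2 kcal/mol for the change of a difference; in eight pairs out of ten the change stays at 0.4 kcal/mol or less; a lower member can be named in electronic energy in 198 pairs: in the zero-point-corrected energy the same member is lower in 186, the other in none, and the call is too close in 12; this pair is part of that count.

Given a further pair from this class, the difference in the zero-point-corrected energy can be put equal to the one in electronic energy, a rule that is off by 0.4 kcal/mol or less eight times out of ten; the lower member stays the lower in 186 of 198 pairs that can be ranked; the 0.2 kcal/mol of a difference compares with 1.5 kcal/mol for a reaction energy on its own: at least double; the accuracy of the harmonic treatment is not what these counts test.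

Held against that rule, this pair's difference changes by 0.2 kcal/mol, within the rule's 0.4 kcal/mol; and the trifluoromethyl member keeps the lower reaction energy from electronic energy to the zero-point-corrected energy.

How often such an estimate holds was counted on some computed cases of the class; for further cases it may hold less often.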